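A forecaster working blind could see the drawn structures, the bonds that change, the level and the medium, and it could see no number from the calculation. The step is drawn as `Clc1ccc([N:5]=[N+:8]=[N-:9])cc1.C[C:4](CC#N)=[CH2:7]>>C[C@:4]1(CC#N)[N:9]=[N:8][N:5](c2ccc(Cl)cc2)[CH2:7]1`. As drawn, from left to right, this step is a 1,3-dipolar cycloaddition of an azide to an alkene. Partner A is `[N-:9]=[N+:8]=[N:5]c1ccc(Cl)cc1`, which bears N5, N8 and N9, and partner B is `[CH2:7]=[C:4](C)CC#N`, which bears C4 and C7. N5 carries the chloroaryl ring, N9 is the far end of the nitrogen chain, and N8 stands between them. C4 carries a methyl group and a cyanomethyl group, while C7 is a methylene end. Two bonds form, N5-C7 and N9-C4. C7-C4 drops to a single bond, and N5-N8 drops to a single bond. The product is drawn with a five-membered ring.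

The forecaster reasoned that the methylene end C7 would be the easier terminus to approach. It argued that C4 would be harder to reach and that the two termini would differ electronically. The forecaster concluded that N5-C7 would be the shorter forming bond at the transition state and that N9-C4 would be the longer one. Both distances were expected to stay well above a full single bond. The forecaster pictured a geometry roughly midway between the separated partners and the ring, and it concluded that the transition state would be central. For the barrier, the forecaster judged that the cyanomethyl group would leave partner B neither strongly activated nor strongly deactivated. It thought that the chlorine on the ring would shift the orbitals of partner A only slightly. The barrier was therefore expected to be that of an unactivated pair, and the forecaster reasoned that the groups on C4 would add a little to it.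

The calculation starts from the shape of the path. The path runs in one stage, and the saddle point carries a single imaginary frequency of 400i cm-1. Of the stretching of the two forming bonds in the imaginary mode, N5-C7 makes up 43%. The optimised saddle point has N5-C7 at 2.13 Å at the transition state. The forecast of 2.18 Å for N5-C7 came out 0.05 Å too long, which counts as a hit. The other forming bond stands at N9-C4 at 2.14 Å. The forecast of 2.32 Å for N9-C4 came out 0.18 Å too long. N5-C7 at the transition state, 2.13 Å, and N9-C4, 2.14 Å, are about the same. The closed ring carries N5-C7 at 1.46 Å at the product end of the path and N9-C4 at 1.49 Å.

Distances alone leave open how far the bonding has come, and electronic measures take up that question. Here charges are IAO charges and bond orders are Wiberg bond orders in the IAO basis, at B3LYP-D3(BJ)/def2-SVP. The saddle point has an N5-C7 bond order of 0.34 at the transition state and an N9-C4 bond order of 0.35. The bonds of the two partners at that point show an N5-N8 bond order of 1.39, an N9-N8 bond order of 2.09 and a C7-C4 bond order of 1.51. N5-C7 has covered 35% of the way to its product bond order, and N9-C4 has covered 36% of the way to its product bond order. On average the two forming bonds stand at 36% of their change in bond order, with a synchronicity of 0.98 at the transition state. The blind forecast that the transition state would be central does not hold: the transition state is early.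

The energies come next. Unless something else is named, an energy here is an enthalpy at ωB97M-V/def2-TZVP on geometries from B3LYP-D3(BJ)/def2-SVP in the gas phase and a barrier is counted from the separated molecules. Partner A has the HOMO of partner A at -6.4 eV at B3LYP-D3(BJ)/def2-SVP and the LUMO of partner A at -1.3 eV at B3LYP-D3(BJ)/def2-SVP, and partner B has the HOMO of partner B at -7.4 eV at B3LYP-D3(BJ)/def2-SVP and the LUMO of partner B at -0.1 eV at B3LYP-D3(BJ)/def2-SVP. The two crossed pairings give a gap of 6.3 eV from the HOMO of partner A to the LUMO of partner B at B3LYP-D3(BJ)/def2-SVP and a gap of 6.1 eV from the HOMO of partner B to the LUMO of partner A at B3LYP-D3(BJ)/def2-SVP. The step as a whole carries a reaction energy of -29.0 kcal/mol at ωB97M-V/def2-TZVP//B3LYP-D3(BJ)/def2-SVP in the gas phase, in enthalpy, between the separate, relaxed molecules of the two sides. For the climb to the saddle point, on the geometries optimised at B3LYP-D3(BJ)/def2-SVP, the saddle point's and those of the minima on both sides, the barrier in enthalpy above the separated molecules in the gas phase comes to 13.3 kcal/mol at B3LYP-D3(BJ)/def2-SVP, 20.7 kcal/mol at B3LYP/6-31G(d), 19.0 kcal/mol at ωB97X-D/6-311+G(d,p), 17.9 kcal/mol at ωB97X-D/def2-SVP and 19.6 kcal/mol at ωB97M-V/def2-TZVP. The blind forecast of 22.0 kcal/mol for the barrier in enthalpy above the separated molecules at ωB97M-V/def2-TZVP//B3LYP-D3(BJ)/def2-SVP in the gas phase came out 2.4 kcal/mol too high.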